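Let us start with what the drawing tells us. The reactant `O=[C:4]1[C@@H]([CH3:6])C[O:1]1` is a four-membered lactone ring. The carbonyl carbon C4 is bonded to the ring oxygen O1 and to the stereocentre. That stereocentre carries the methyl group, whose carbon is C6 and one of whose hydrogens is H6. On its other side the stereocentre is joined to a methylene group, and that methylene group is joined to O1. The product `O=[C:4]1[C@H](C[OH:1])[CH2:6]1` is a three-membered ring made of C4, C6 and the stereocentre, with the carbonyl oxygen still on C4 and a hydroxymethyl arm on the stereocentre.

We can then write down the bookkeeping. O1-C4 breaks, C6-H6 breaks, O1-H6 forms, and C6-C4 forms. The four reacting atoms C4, O1, H6 and C6 make up a ring of four atoms at the transition state.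

What would somebody say who sees only these drawings? The forecaster reasoned that a saturated methyl carbon with no pi system beside it should give up its hydrogen reluctantly. It thought that O1 would be a poor base. The forecaster judged that the product ring would make the step energetically costly, and it expected a barrier typical of hydrogen shifts across a saturated skeleton. From the same cost the forecaster inferred that the transition state would be late. On the hydrogen, the forecaster argued that C6-H6 should stretch before O1 could begin to bind H6. It pictured a path that would run in two stages: the stretching of C6-H6 and the weakening of O1-C4 were expected to come in the opening stage, and the hydroxyl bond and the ring closure should then be completed past the saddle.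

Now we walk along the computed path, and we need our conventions on the board. For the energies, the level is B3LYP-D3(BJ)/def2-SVP in the gas phase and the energies are given in electronic energy, unless something else is named; a barrier is counted from the minimum at the reactant end of the path. For the bonds, charges are IAO charges and bond orders are Wiberg bond orders in the IAO basis.

We pick a point in the opening part of the stretch and look at all four bonds of the ring, with an eye on the lactone bond and on the hydrogen. In the calculation, 24% into the stretch of the path in which the bonds change, the electronic energy at B3LYP-D3(BJ)/def2-SVP in the gas phase stands at 45.9 kcal/mol above the minimum at the reactant end of the path; C6-C4 is 2.20 Å long (bond order 0.05), O1-H6 is 2.04 Å long (0.01), C6-H6 is 1.08 Å long (0.93), O1-C4 is 1.81 Å long (0.65).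

Which of the two bonds at C4 moves ahead of the other? The path shows that along the path O1-C4 changes before C6-C4.

Next we ask about the two bonds to H6. Concerning that pair, the blind forecast that C6-H6 would change before O1-H6 along the path does not hold: along the path C6-H6 and O1-H6 change together.

How many episodes does the whole change have? The forecast that the path would run in two stages does not hold: along the path the bonds change in one stage.

Then comes the top of the path. How high is it? At the saddle point the calculation finds a 93.7 kcal/mol barrier in electronic energy above the minimum at the reactant end of the path at B3LYP-D3(BJ)/def2-SVP in the gas phase. A single-point energy on the same geometries yields a 93.7 kcal/mol barrier in electronic energy above the minimum at the reactant end of the path at ωB97M-V/def2-TZVP//B3LYP-D3(BJ)/def2-SVP in the gas phase. As to the height, the blind forecast of 77.0 kcal/mol for the barrier in electronic energy above the minimum at the reactant end of the path at B3LYP-D3(BJ)/def2-SVP in the gas phase was 16.7 kcal/mol too low.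

Where along the bond changes does this top sit? On the question of position, the blind forecast that the transition state would be late does not hold: judged by how far the bond changes have come, the transition state is central.

What remains is the far end of the stretch, where we look at the new three-membered ring, at the hydroxyl group, and at the distance between O1 and C4. At this end, 100% into the stretch of the path in which the bonds change, the electronic energy at B3LYP-D3(BJ)/def2-SVP in the gas phase stands at 57.9 kcal/mol above the minimum at the reactant end of the path; C6-C4 is 1.64 Å long (bond order 0.86), O1-H6 is 0.97 Å long (0.85), C6-H6 is 2.20 Å long (0.01), O1-C4 is 2.28 Å long (0.06).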